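`C[N+:4](=[CH2:1])[CH2-:8].CN(C)[CH:6]=[CH2:5]`

Which bonds have to be made and which broken between C1, C5, C6 and C8 in `C[N+:4](=[CH2:1])[CH2-:8].CN(C)[CH:6]=[CH2:5]>>CN(C)[C@@H:6]1[CH2:8][N:4](C)[CH2:1][CH2:5]1`?

The step drawn here, read from left to right, is a 1,3-dipolar cycloaddition of an azomethine ylide to an alkene.

What is the first molecule? It is the ylide: N4 carries a methyl group and a formal positive charge, with a double bond to the methylene carbon C1 and a single bond to C8, a methylene carbon with a formal negative charge.

What is the second? It is an alkene, with C5 as its methylene end and C6 as a carbon bearing one hydrogen and a dimethylamino group.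

What stands on the product side? It is one neutral molecule with a saturated five-membered ring of N4, C1, C5, C6 and C8. C6, with its dimethylamino group, is a stereocentre as drawn.

Which bonds are new? Two bonds form: C1-C5 and C8-C6.

Which are gone? The two double bonds are gone: C1-N4 drops to a single bond, and C5-C6 drops to a single bond.

A reaction energy is the difference between the separate, relaxed molecules of the two sides; the two levels differ in how the energy is computed, not in the structures: the geometries are those of B3LYP-D3(BJ)/def2-SVP; the comparison is of electronic energies in the gas phase.

This step's reaction energy is -63.9 kcal/mol at M06-2X/def2-TZVP and -67.7 kcal/mol at ωB97M-V/def2-TZVP: the reaction energy shifts by -3.8 kcal/mol.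

Over 449 counted steps of this class, the median shift is -4.5 kcal/mol and eight of ten fall between -5.3 kcal/mol and -3.6 kcal/mol; among those counted, this step lies inside that span.

Given a further step of the class, the estimate of the reaction energy at ωB97M-V/def2-TZVP is the value at M06-2X/def2-TZVP less 4.5 kcal/mol, usually to within 0.9 kcal/mol, as far as that span reaches from the median; that margin is on the change of level alone.

Worked on this step, -63.9 kcal/mol less 4.5 kcal/mol makes -68.4 kcal/mol, against -67.7 kcal/mol at ωB97M-V/def2-TZVP, 0.7 kcal/mol away, inside the margin.

How often such an estimate holds was counted on some computed cases of the class; for further cases it may hold less often.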